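`c1ccc([C:9]([CH:7]=[C:6]=[O:8])=[O:3])cc1.C[C:1](C(F)(F)F)=[O:2]>>C[C@@:1]1(C(F)(F)F)[O:3][C:9](c2ccccc2)=[CH:7][C:6](=[O:8])[O:2]1`

`Clc1ccc([C:9]([CH:7]=[C:6]=[O:8])=[O:3])cc1.C[C:1](C(F)(F)F)=[O:2]>>C[C@@:1]1(C(F)(F)F)[O:3][C:9](c2ccc(Cl)cc2)=[CH:7][C:6](=[O:8])[O:2]1`

Each of the two reactions drawn here, read from left to right, is a [4+2] cycloaddition of an alpha-oxoketene with a carbonyl compound to a 1,3-dioxin-4-one.

Both reactions share the same ketone and the same set of reacting atoms. In the ketone, the carbonyl carbon C1 is double-bonded to O2 and carries a methyl group and a trifluoromethyl group. The other molecule is the alpha-oxoketene, with the chain O3, C9, C7, C6, O8. C9 is a ketone carbon with its oxygen O3, C7 carries one hydrogen, and C6 is the ketene carbon, double-bonded to C7 and to O8. Two new bonds form: O3-C1 joins the ketone oxygen of the ketene partner to the carbonyl carbon of the ketone, and C6-O2 joins the ketene carbon to the other oxygen. No bond breaks outright. C1-O2 drops to a single bond, as do O3-C9 and C7-C6, and C9-C7 rises to a double bond.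

The one group that is changed sits on C9. The phenyl member has a plain phenyl ring there, and the 4-chlorophenyl member has a phenyl ring with a chlorine on the ring carbon para to C9. C9 neither gains nor loses a bond to another atom, and it is bonded directly to O3, which gains one. The chlorine stands further off, out on the ring.

Each product is a six-membered ring of C1, O3, C9, C7, C6 and O2. C1 keeps its methyl and trifluoromethyl groups, C9 keeps its aryl ring, and O8 remains on C6 as a carbonyl oxygen outside the ring.

The two barriers have the same kind of zero: the separated molecules; gaps of 1.0 kcal/mol or less are left uncalled; the energies at both levels rest on the geometries optimised at B3LYP-D3(BJ)/def2-SVP; all barriers here are electronic energies in the gas phase.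

The phenyl member's barrier stands at 3.8 kcal/mol and the 4-chlorophenyl member's at 5.2 kcal/mol at M06-2X/def2-TZVP: the phenyl member has the lower barrier, by 1.4 kcal/mol.

At ωB97M-V/def2-TZVP the barrier is 2.1 kcal/mol for the phenyl member and 3.6 kcal/mol for the 4-chlorophenyl member: the two lie 1.5 kcal/mol apart, and the phenyl member has the lower barrier.

Going from M06-2X/def2-TZVP to ωB97M-V/def2-TZVP, the barrier of the phenyl member moves by -1.7 kcal/mol, that of the 4-chlorophenyl member by -1.6 kcal/mol; the 4-chlorophenyl member's barrier less the phenyl member's makes a gap of +1.4 kcal/mol before the change and of +1.5 kcal/mol after, a move of 0.1 kcal/mol.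

Taking the counted pairs of the class together, 628 pairs of 377 reactions, a single barrier moves by a median of 1.3 kcal/mol, the gap of a pair by a median of 0.3 kcal/mol, signs left aside; eight of ten gaps stay within 0.6 kcal/mol; of the 302 pairs whose gap is called at M06-2X/def2-TZVP, the order at ωB97M-V/def2-TZVP is the same in 245, the reverse in none and too close to call in 57; this pair is among those counted.

When a further pair of the class is taken up, the gap at ωB97M-V/def2-TZVP is usually found within 0.6 kcal/mol of the gap at M06-2X/def2-TZVP; a barrier by itself moves by 1.3 kcal/mol in the median, at least twice as far as a gap (0.3 kcal/mol); how true either level is lies outside these numbers.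

With 0.1 kcal/mol, the move of this pair's gap lies within the allowance of 0.6 kcal/mol; the phenyl member has the lower barrier at M06-2X/def2-TZVP and at ωB97M-V/def2-TZVP alike: the order holds.

How often such an estimate holds was counted on some computed cases of the class; for further cases it may hold less often.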